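`C[C:1](=[CH2:8])[CH2:9][S@@:2](C)=[N:7]C(=O)C1OCCO1`

C8-N7 is the bond to be made and C9-S2 the bond to be broken in the reaction as drawn, `C[C:1](=[CH2:8])[CH2:9][S@@:2](C)=[N:7]C(=O)C1OCCO1>>C[C:1]([CH2:8][N:7](C(=O)C1OCCO1)[S:2]C)=[CH2:9]`. As drawn, from left to right, this step is a [2,3] rearrangement of an allyl sulfilimine to an N-allyl sulfenamide. On the left stands the sulfilimine, in which S2 is a stereocentre carrying a methyl group, the methylene carbon C9 and a double bond to N7. N7 carries an acyl group. The carbonyl carbon of this group is joined to a five-membered ring with two oxygen atoms, at the ring carbon that lies between them. C9 is bonded to C1, and C1 carries a methyl group and a double bond to the terminal methylene carbon C8. On the right stands the sulfenamide, in which N7 is bonded to three atoms: C8, S2 and the carbonyl carbon. S2 is drawn with two bonds, to its methyl group and to N7, and is no stereocentre. C1-C9 rises to a double bond and C8-C1 drops to a single bond, and C9 is now the terminal methylene carbon. The bond between sulfur and nitrogen, drawn double on the left, is drawn single on the right. Everything here is at B3LYP-D3(BJ)/def2-SVP in the gas phase, the geometries and harmonic frequencies too; for both reaction energies the reactant side's energy is taken off the product side's: a difference between the reactant and the product, each at its lowest located minimum; throughout this class one molecule becomes another. This step has an electronic reaction energy of -27.5 kcal/mol; with zero-point energy it stands at -26.4 kcal/mol: a correction of +1.1 kcal/mol. With the count of molecules unchanged no vibration is won from free motion or lost to it; each vibration holds zero-point energy even at absolute zero, and the correction comes from how stiff the vibrations are on either side. Leaving the class aside and counting all 17,607 computed steps in which one molecule becomes another, none larger than 26 non-hydrogen atoms, 0.0 kcal/mol is the median correction, and from -0.9 kcal/mol to +1.9 kcal/mol lie four in five; so the rule by the count of molecules reads, for a step of no known class: its electronic reaction energy unchanged, with 1.9 kcal/mol as the margin. Within the class, over 70 counted steps, the correction has its median at +1.1 kcal/mol; +0.6 kcal/mol to +1.3 kcal/mol holds four of five; this step's own correction lies inside that range. The class's own rule puts the reaction energy with zero-point energy of a further step of the class at its electronic reaction energy plus 1.1 kcal/mol, margin 0.5 kcal/mol, that range's farthest reach from its median, which covers at least four in five of the counted steps; both margins are on the correction between the two kinds of energy, neither on the level's own error. On this step the rule by the count of molecules adds nothing: -27.5 kcal/mol against -26.4 kcal/mol computed, 1.1 kcal/mol apart, inside the count's margin of 1.9 kcal/mol. The class's rule on this step: -27.5 kcal/mol plus 1.1 kcal/mol gives -26.4 kcal/mol, which is the computed value to the tenth; on this step the class's rule is the closer of the two. Oxidised sulfur needs a larger basis than def2-SVP. B3LYP-D3(BJ)/def2-SVP puts this step's electronic reaction energy too low: on the same geometries ωB97M-V/def2-TZVP gives -18.8 kcal/mol.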